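`COC(=O)[N-:4][N+:2](C)=[CH2:9].Cl[C:1]#[CH:3]`

Two bonds have to be made: C9-C3 forms and N4-C1 forms. That much can be read from the structures, and it is worth checking against them atom by atom. The first partner is `COC(=O)[N-:4][N+:2](C)=[CH2:9]`. Its methylene carbon C9 is drawn with a double bond to N2, which bears the positive formal charge and a methyl group, and N2 is joined to N4, which bears the negative formal charge and the methyl carbamate carbonyl. The second partner is `Cl[C:1]#[CH:3]`, a triple bond with chlorine on C1 and hydrogen on C3. The product is `COC(=O)[N:4]1[N:2](C)[CH2:9][CH:3]=[C:1]1Cl`, a five-membered ring made of N4, N2, C9, C3 and C1.

Two further bonds are touched as drawn. C9-N2 drops to a single bond. C3-C1, drawn triple in the alkyne, is drawn double in the ring. No bond of either partner is cut outright.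

What has to be known beyond this? Where do the atoms stand when the bonds start to change, and what has the energy done by then? Where on the path does the transition state lie? How high is it? Do the bonds change in one go or in separate episodes? And what do the two new bonds look like at the product end?

Numbers need their conventions stated once: the level is B3LYP-D3(BJ)/def2-SVP in the gas phase and the energies are given in electronic energy, unless something else is named; a barrier is counted from the complex of the two partners. Likewise, bond orders are Wiberg bond orders in the IAO basis.

Take the reactant end, and look at the two gaps that have to close, from C9 to C3 and from N4 to C1. In the calculation, 2% into the stretch of the path in which the bonds change, the electronic energy at B3LYP-D3(BJ)/def2-SVP in the gas phase stands at 4.0 kcal/mol above the complex of the two partners; C9-C3 is 2.67 Å long (bond order 0.07), N4-C1 is 2.67 Å long (0.06).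

The next thing to ask is where the top is. Along the computed path, the transition state comes at 29% of the stretch of the path in which the bonds change. As a verdict on its position, judged by how far the bond changes have come, the transition state is early.

How high is that top? The path's own level yields a barrier of 8.2 kcal/mol in electronic energy above the complex of the two partners at B3LYP-D3(BJ)/def2-SVP in the gas phase. A sceptic wants a second opinion on the same geometry, and that single-point evaluation comes to a barrier of 11.3 kcal/mol in electronic energy above the complex of the two partners at ωB97M-V/def2-TZVP//B3LYP-D3(BJ)/def2-SVP in the gas phase.

Is there a pause anywhere between the changes? On this, along the path the bonds change in one stage. For each new bond the midpoint of its change can be located: C9-C3 reaches half of its change at 44% of the stretch of the path in which the bonds change, and N4-C1 reaches half of its change at 60% of that stretch.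

What remains is the product end. There the things to inspect are again the two ring-closing contacts, now with their lengths and bond orders set beside the energy. By the computed path, 98% into the stretch of the path in which the bonds change, the electronic energy at B3LYP-D3(BJ)/def2-SVP in the gas phase stands at 52.0 kcal/mol below the complex of the two partners; C9-C3 is 1.54 Å long (bond order 0.99), N4-C1 is 1.56 Å long (0.95).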